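The bonds to be made and broken in `C[NH:4][C:9](=O)[CH2:2]O>>C[N:4]=[C:9]=O.O[CH3:2]` are three: C2-H4 forms, while N4-H4 and C9-C2 break. Its class: steps of two public data sets, computed anew, in which bonds between the same elements form, break and change their order in the same pattern. The reactant `C[NH:4][C:9](=O)[CH2:2]O` is a single neutral molecule, a secondary amide with an open chain and no ring. N4 carries a methyl group, the hydrogen H4 and the carbonyl carbon C9. C9 carries the carbonyl oxygen, N4 and the methylene carbon C2. C2 carries two further hydrogens and a hydroxyl group. The chain therefore runs from the methyl group through N4 and C9 to the hydroxyl oxygen, and no atom in it bears a formal charge. The molecule has one carbon-carbon bond, C9-C2, and the step breaks it. The methyl group, the hydroxyl group and the carbonyl oxygen stay on the atoms that carry them, and none of their bonds stands among those that change. N4 and C2 are both bonded to C9 and are not bonded to each other, and H4 passes between these two atoms, from N4 to C2. At the saddle point the reacting atoms H4, N4, C9 and C2 form a ring of four atoms. One molecule becomes two: methyl isocyanate, `C[N:4]=[C:9]=O`, and methanol, `[CH3:2]O`. In the first of these, N4-C9 rises to a double bond, C9 bears two double bonds, one to N4 and one to its oxygen, and N4 keeps the methyl group as its other partner. In the second, C2 bears three hydrogens, the former H4 among them, and the hydroxyl group. Electronic energies in the gas phase, barriers from the minimum at the reactant end of the path; both levels on geometries from B3LYP-D3(BJ)/def2-SVP. This step's barrier reads 92.9 kcal/mol at M06-2X/def2-TZVP and 93.1 kcal/mol at ωB97M-V/def2-TZVP, a move by +0.2 kcal/mol. Over 175 steps of the class, computed alike, that change has a median of -0.5 kcal/mol; its middle eight tenths run from -2.0 kcal/mol to +0.7 kcal/mol: this step lies inside that span. Between M06-2X/def2-TZVP and ωB97M-V/def2-TZVP the class's median move is small, -0.5 kcal/mol: on a next step of this class computed alike it is the allowance that counts: 1.5 kcal/mol around the barrier at M06-2X/def2-TZVP with the median added, as in eight of ten or more of these steps. For this step the sum is 92.4 kcal/mol and the barrier at ωB97M-V/def2-TZVP 93.1 kcal/mol: 0.7 kcal/mol apart, within the allowance; without the median added the miss is 0.2 kcal/mol; this step is one of the 175 steps counted.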